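At the reactant end of the path stands the cation `[CH2:3]=[CH:5]C(=[OH+])/[C:8](F)=[CH:7]/c1ccccc1`. The unlabelled carbon in the middle of the chain carries the oxygen, and that oxygen holds the formal positive charge. Two unsaturated arms leave this carbon. One is a vinyl arm: C5 is bonded to the unlabelled carbon, and C3 is its terminal methylene carbon. The other arm begins at C8, which bears the fluorine, and runs to C7, which bears a hydrogen and the phenyl group. The phenyl group and the fluorine therefore stand on neighbouring carbons. C3 and C7 are the two outer ends of the chain, with C5, the unlabelled carbon and C8 lying between them.

The change as drawn is `[OH+]=C([CH:5]=[CH2:3])/[C:8](F)=[CH:7]/c1ccccc1>>OC1=[C:8](F)[C@H:7](c2ccccc2)[CH2:3][CH+:5]1`. The step drawn here, read from left to right, is a Nazarov cyclisation.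

C3-C7 forms between the two outer ends. C3-C5 drops to a single bond, C8-C7 drops to a single bond, and the bond between C8 and the unlabelled carbon rises to a double bond. The drawn product contains a ring of five carbon atoms. Its oxygen is a neutral hydroxyl group, the formal positive charge stands on C5, and C7 is drawn as a stereocentre.

Three things stay open once the drawing has been read: the height of the barrier, the place of the transition state on the path, and the extent of the bond change at that place. The path runs in one stage. For the energies, the level is B3LYP-D3(BJ)/def2-SVP in the gas phase and the energies are given in electronic energy, unless something else is named; a barrier is counted from the minimum at the reactant end of the path. For the bonds, the charges are IAO charges and the bond orders are of Wiberg's kind, in the IAO basis.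

The pair of atoms to look at is C3 and C7: at 3% of the stretch of the path in which the bonds change the electronic energy at B3LYP-D3(BJ)/def2-SVP in the gas phase is 10.9 kcal/mol above the minimum at the reactant end of the path, with C3-C7 at 2.67 Å (bond order 0.08).

How high is the barrier? The calculation gives a barrier in electronic energy above the minimum at the reactant end of the path at B3LYP-D3(BJ)/def2-SVP in the gas phase that comes to 22.6 kcal/mol. Beside it stands a barrier in electronic energy above the minimum at the reactant end of the path at ωB97M-V/def2-TZVP//B3LYP-D3(BJ)/def2-SVP in the gas phase that comes to 19.3 kcal/mol.

Where does the transition state lie? The transition state lies at 57% of the stretch of the path in which the bonds change. How far has the bond change come at that place? Judged by how far the bond change has come at the transition state, 47% (under 40% early, over 60% late), the transition state is central; the per cent of the stretch says where it lies on the way, which is another measure. And where on the stretch does the new bond C3-C7 reach its midpoint? C3-C7 is half changed at 58% of the stretch of the path in which the bonds change.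

The same pair, C3 and C7, is the one to read again: at 75% of the stretch of the path in which the bonds change the electronic energy at B3LYP-D3(BJ)/def2-SVP in the gas phase is 17.6 kcal/mol above the minimum at the reactant end of the path, with C3-C7 at 1.77 Å (bond order 0.76). At 75% of that stretch the path is not yet at its end: the energy there lies 10.6 kcal/mol above the minimum at the product end of the path. The step has a 7.0 kcal/mol reaction energy in electronic energy between the minima at the two ends of the path at B3LYP-D3(BJ)/def2-SVP in the gas phase.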